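Both paths start from the same two molecules, `CS(=O)(=O)[N:3]=[N+:4]=[N-:2]` and `C/[CH:7]=[CH:8]\CC#N`, and both end in a ring of five atoms. The azide is a chain of three nitrogens, N3, N4 and N2, with a methylsulfonyl group on N3. Its partner has a double bond between C7 and C8, with a methyl group on C7 and a cyanomethyl group on C8. Reading the drawing as a synthetic chemist does, the two end nitrogens each pick up one alkene carbon, N4 stays in the middle of the chain, and the ring closes in the same step. C7-C8 drops to a single bond on either route, and N3-N4 drops to a single bond as well.

The sulfonyl end of the azide differs from the bare end, and the two alkene carbons carry different groups. That opens a fork: which nitrogen goes to which carbon? Path 1 runs as `CS(=O)(=O)[N:3]=[N+:4]=[N-:2].C/[CH:7]=[CH:8]\CC#N>>CS(=O)(=O)[N:3]1[N:4]=[N:2][C@H:8](CC#N)[C@@H:7]1C`. Here N3-C7 forms and N2-C8 forms, and the product `C[C@H]1[C@@H](CC#N)N=NN1S(C)(=O)=O` has the sulfonyl-bearing nitrogen bonded to the carbon with the methyl group. Path 2 runs as `CS(=O)(=O)[N:3]=[N+:4]=[N-:2].C/[CH:7]=[CH:8]\CC#N>>CS(=O)(=O)[N:3]1[N:4]=[N:2][C@H:7](C)[C@@H:8]1CC#N`. Here N3-C8 forms and N2-C7 forms, and the product `C[C@H]1N=NN(S(C)(=O)=O)[C@H]1CC#N` has that nitrogen bonded to the carbon with the cyanomethyl group. The two products are regioisomers, the same atoms in the same ring with the side groups swapped between the two carbons.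

Two terms come up below, and here charges are IAO charges and bond orders are Wiberg bond orders in the IAO basis, at B3LYP-D3(BJ)/def2-SVP. With that in hand, anyone planning this reaction has a few plain questions. How far along is each path at its transition state? What barrier does each path show? Does the calculation separate the two routes at all? What do the alkene carbons look like at each saddle point? What energy comes out when each ring has closed?

On the way in, the transition state is early in both paths.

Next comes the height of the pass on each route. Energies are given in electronic energy at ωB97M-V/def2-TZVP//B3LYP-D3(BJ)/def2-SVP in the gas phase and a barrier is counted from the separated molecules, unless something else is named. Taking the two routes in turn, the barrier in electronic energy above the separated molecules at ωB97M-V/def2-TZVP//B3LYP-D3(BJ)/def2-SVP in the gas phase on path 2, 17.5 kcal/mol, and that on path 1, 17.2 kcal/mol, are about the same. As a single gap, the barrier in electronic energy above the separated molecules at ωB97M-V/def2-TZVP//B3LYP-D3(BJ)/def2-SVP in the gas phase of path 1 and that of path 2 lie 0.3 kcal/mol apart, which counts as about the same. On the choice between the routes, path 1 and path 2 lie too close to name a winner.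

The structures at the two saddle points are the next thing to look at. The two paths are about the same in the mean share of their change in bond order that the two forming bonds have made, the charge on N3, the charge on N2 and the synchronicity, all at the transition state. The alkene carbons are where each path has its own numbers. Take the carbon that meets N3, then the carbon that meets N2. Path 1 shows C7 with a charge of -0.05 e at the transition state of path 1 and C8 with a charge of -0.15 e. Path 2 shows C8 with a charge of -0.07 e at the transition state of path 2 and C7 with a charge of -0.12 e.

Once the ring has closed, the two products can be set beside the starting molecules. For the whole change, the reaction energy in electronic energy between the separate, relaxed molecules of the two sides at ωB97M-V/def2-TZVP//B3LYP-D3(BJ)/def2-SVP in the gas phase on path 2, -31.6 kcal/mol, and that on path 1, -31.6 kcal/mol, are about the same. The method behind the geometries supplies its own pair of barriers, and here the barrier in electronic energy above the separated molecules at B3LYP-D3(BJ)/def2-SVP in the gas phase on path 2, 8.9 kcal/mol, and that on path 1, 9.3 kcal/mol, are about the same.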